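Which bonds change in the step `C[Si](C)(C)O[C:11]1=[CH:2][CH2:8][CH:9]=[C:6](C)[CH2:1]1>>C[Si](C)(C)O[c:11]1[cH:2][cH:8][cH:9][c:6](C)[cH:1]1.[H][H]`, and what does the drawing place at the reacting atoms?

The step drawn here, read from left to right, is a loss of dihydrogen from a cyclohexa-1,4-diene to an arene.

The answer starts from three bonds: H8-H1 has to be made, while H8-C8 and C1-H1 have to be broken. The reactant `C[C:6]1=[CH:9][CH2:8][CH:2]=[C:11](O[Si](C)(C)C)[CH2:1]1` is a six-membered carbon ring with two ring double bonds, C11-C2 and C9-C6, and two ring methylene carbons, C8 and C1. Along one side of the ring, C2 and C11 link C8 to C1; along the other side, C9 and C6 do. C8 bears H8 and one further hydrogen, and C1 bears H1 and one further hydrogen. The two neighbours of C8, C2 and C9, each bear one hydrogen. The two neighbours of C1 are substituted: C6 carries a methyl group, and C11 carries a trimethylsilyloxy group, whose oxygen joins the ring to a silicon with three methyl groups. Two molecules stand on the product side. The arene `C[c:6]1[cH:9][cH:8][cH:2][c:11](O[Si](C)(C)C)[cH:1]1` is a benzene ring in which C8 and C1 each bear one hydrogen, and C1 lies between C6 and C11. The other product, `[H][H]`, is the dihydrogen molecule, and its one bond is H8-H1.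

The comparison is of electronic energies in the gas phase; both levels are run on one set of geometries, from B3LYP-D3(BJ)/def2-SVP; reaction energies are differences between the separate, relaxed molecules of the two sides.

This step's reaction energy is 0.8 kcal/mol at B3LYP-D3(BJ)/def2-SVP and -1.1 kcal/mol at B3LYP-D3(BJ)/def2-TZVP; the shift is -1.9 kcal/mol; so the reaction energy changes sign with the level.

Within the class, over 117 counted steps, the median shift is -1.9 kcal/mol, with eight of ten between -2.1 kcal/mol and -1.6 kcal/mol; this step, one of those counted, lies inside that span.

For a further step in this class, the reaction energy at B3LYP-D3(BJ)/def2-TZVP is estimated as the one at B3LYP-D3(BJ)/def2-SVP less 1.9 kcal/mol; 0.3 kcal/mol is the margin (how far that span reaches from its median); the margin is on the shift between the two levels alone, not on how accurate either level is.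

Worked on this step, 0.8 kcal/mol less 1.9 kcal/mol makes -1.1 kcal/mol: the value at B3LYP-D3(BJ)/def2-TZVP, to the tenth. This step's reaction energy is better taken from ωB97M-V/def2-TZVP, which on the same geometries gives +3.6 kcal/mol. In electronic energy the step is therefore uphill, not downhill.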